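Notes to self on this step. What the forecaster could see: the two structures, which bonds change, the level of theory, the medium and what was being asked. What it could not see: any number from the calculation. So I start where it started, from the drawing.

The step as drawn is `[CH:1]#[N+:6][NH-:7].Clc1ccc(C[C:5]#[CH:9])cc1>>Clc1ccc(C[c:5]2[nH:7][n:6][cH:1][cH:9]2)cc1`. The step drawn here, read from left to right, is a 1,3-dipolar cycloaddition of a nitrile imine to an alkyne. Partner A is `[CH:1]#[N+:6][NH-:7]`, which bears C1, N6 and N7, and partner B is `[CH:9]#[C:5]Cc1ccc(Cl)cc1`, which bears C5 and C9.

Reading the drawing: in partner A, C1 carries one hydrogen and is triple-bonded to N6, which bears the formal plus charge. N6 is joined to N7, which carries one hydrogen and the formal minus charge. In partner B, C9 is the terminal alkyne carbon with its hydrogen, and C5 carries the methylene that leads to the chlorophenyl ring. Two bonds form, C1-C9 and N7-C5, and nothing is drawn as breaking. The product ring holds five atoms, C5, N7, N6, C1 and C9, and the chlorophenyl group hangs from C5 through its methylene. C9-C5 and C1-N6 are drawn as triple bonds in the partners and as ring bonds in the product.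

The forecaster reasoned that the benzyl group would act as a small alkyl donor on C5, since a saturated methylene separated its ring from the reacting carbon. The forecaster judged the chlorine too remote to matter. It expected a barrier close to that of the parent dipole with a simple alkyne. The forecaster thought the carbon end of partner A would be the more reactive end toward C9. It expected C1-C9 to be the shorter of the two new bonds and N7-C5 the longer. The forecaster reasoned that a strongly exothermic step should have a transition state resembling the reactants. It judged the transition state early.

Now the calculation. For the energies, unless the sentence names something else, read every energy as electronic energy at ωB97M-V/def2-TZVP on geometries from B3LYP-D3(BJ)/def2-SVP in the gas phase and every barrier as measured from the separated molecules.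

Start with the separate partners. Partner A has the HOMO of partner A at -6.5 eV at B3LYP-D3(BJ)/def2-SVP and the LUMO of partner A at -0.7 eV at B3LYP-D3(BJ)/def2-SVP. Partner B has the HOMO of partner B at -6.6 eV at B3LYP-D3(BJ)/def2-SVP and the LUMO of partner B at -0.7 eV at B3LYP-D3(BJ)/def2-SVP. The gap from the HOMO of partner A to the LUMO of partner B at B3LYP-D3(BJ)/def2-SVP, 5.8 eV, and the gap from the HOMO of partner B to the LUMO of partner A at B3LYP-D3(BJ)/def2-SVP, 6.0 eV, are about the same.

Across the whole step the calculation has a reaction energy of -112.1 kcal/mol at ωB97M-V/def2-TZVP//B3LYP-D3(BJ)/def2-SVP in the gas phase, in electronic energy, between the separate, relaxed molecules of the two sides. The climb to the saddle point comes as two values. The first is a 4.3 kcal/mol barrier at B3LYP-D3(BJ)/def2-SVP in the gas phase, in electronic energy, above the separated molecules. That value splits into cost and return: the 10.6 kcal/mol of electronic energy to distort partner A, the 5.5 kcal/mol of electronic energy to distort partner B and the electronic interaction energy of -11.8 kcal/mol between them add up to the barrier of 4.3 kcal/mol in electronic energy above the separated molecules at B3LYP-D3(BJ)/def2-SVP in the gas phase. Comparing the two partners, the electronic distortion energy of partner B at B3LYP-D3(BJ)/def2-SVP in the gas phase, 5.5 kcal/mol, is smaller than that of partner A, 10.6 kcal/mol. The second value is a 7.7 kcal/mol barrier at ωB97M-V/def2-TZVP//B3LYP-D3(BJ)/def2-SVP in the gas phase, in electronic energy, above the separated molecules. The blind forecast of 12.5 kcal/mol for the barrier in electronic energy above the separated molecules at ωB97M-V/def2-TZVP//B3LYP-D3(BJ)/def2-SVP in the gas phase proved 4.8 kcal/mol too high.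

Now the geometry, with the product as yardstick: the finished ring has C1-C9 at 1.42 Å at the product end of the path and N7-C5 at 1.36 Å. Going back along the path, the optimised structure has C1-C9 at 2.30 Å at the transition state. The forecast of 2.20 Å for C1-C9 proved 0.10 Å too short, which counts as a hit. The other new bond stands with N7-C5 at 2.45 Å. The forecast of 2.50 Å for N7-C5 proved 0.05 Å too long, which counts as a hit.

How far have the bonds come? A note on terms: by bond order is meant the Wiberg bond order in the IAO basis, by charge the IAO charge, at B3LYP-D3(BJ)/def2-SVP. The two new bonds carry a C1-C9 bond order of 0.25 at the transition state and an N7-C5 bond order of 0.18. Inside the partners the same structure has an N6-N7 bond order of 1.50, a C1-N6 bond order of 2.12 and a C9-C5 bond order of 2.63.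

Charge next, atom by atom. C1 carries a charge of -0.23 e on C1 at the reactant end of the path and a charge of -0.14 e on C1 at the transition state. N7 carries a charge of -0.40 e on N7 at the reactant end of the path and a charge of -0.37 e on N7 at the transition state. Between the partners, partner A has given up 0.03 e of charge at the transition state, and partner B has taken up 0.03 e of charge at the transition state.

Last, the position of the saddle point on the path. Along the path the bonds change in one stage. C1-C9 and N7-C5 are about equally far along at the transition state, with a synchronicity of 0.88 at the transition state. C1-C9 has covered 18% of the way to its product bond order at the transition state, and N7-C5 has covered 14% of the way to its product bond order. On average the two forming bonds stand at 16% of their change in bond order. The blind forecast that the transition state would be early holds: the saddle point is early.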